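The reactant `C=[C:3]=[CH:6]/[N:7]=[N:8]/N` is an open chain. C3 is the middle carbon of an allene: on one side it carries a terminal methylene group, on the other it is doubly bonded to C6, which bears one hydrogen. C6 is singly bonded to N7, N7 is doubly bonded to N8, and N8 carries an amino group. In the product `C=[C:3]1[N:8](N)[N:7]=[CH:6]1` these four labelled atoms make up a four-membered ring, with the methylene group still outside the ring on C3 and the amino group still on N8.

Which bonds have to change? N8-C3 forms, and that is the only new bond. As drawn, C6-C3 drops to a single bond, C6-N7 rises to a double bond, and N8-N7 drops to a single bond. The reacting atoms form a ring of four atoms at the transition state.

What would one expect from the structures alone? The forecaster reasoned that closing a four-atom chain should be demanding, because a conjugated system would be given up for one new single bond within a small ring of sharp angles. It mistakenly thought that the amino group would push electron density onto N8 (the donation in fact goes mainly to the far nitrogen, N7), and so reasoned that N8 should attack the middle allene carbon readily and the climb should be eased somewhat. The forecaster judged that the product would lie above the reactant in energy, so the saddle point should be late and product-like. The forecaster pictured the terminal methylene group twisting while the ring closes, and it expected that this motion would merge with the bond making into one continuous stage.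

Now to the path itself, and two conventions come ahead of it. For everything below, energies are given in electronic energy at B3LYP-D3(BJ)/def2-SVP in the gas phase, unless something else is named, and a barrier is counted from the minimum at the reactant end of the path. Also, bond orders are Wiberg bond orders in the IAO basis and charges are IAO charges.

How does the new bond stand in the middle of the path? The thing to watch is the gap between the amino-bearing nitrogen and the allene carbon: 50% into the stretch of the path in which the bonds change, the electronic energy at B3LYP-D3(BJ)/def2-SVP in the gas phase stands at 29.2 kcal/mol above the minimum at the reactant end of the path; N8-C3 is 1.94 Å long (bond order 0.51).

Where is the saddle point? The transition state comes at 51% of the stretch of the path in which the bonds change. On its position, the blind forecast that the transition state would be late does not hold: judged by how far the bond changes have come, the transition state is central.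

How high is the climb? The path's top corresponds to a barrier of 29.2 kcal/mol in electronic energy above the minimum at the reactant end of the path at B3LYP-D3(BJ)/def2-SVP in the gas phase. A second level on the same geometry yields a barrier of 30.2 kcal/mol in electronic energy above the minimum at the reactant end of the path at ωB97M-V/def2-TZVP//B3LYP-D3(BJ)/def2-SVP in the gas phase. The blind forecast of 32.0 kcal/mol for the barrier in electronic energy above the minimum at the reactant end of the path at B3LYP-D3(BJ)/def2-SVP in the gas phase came out 2.8 kcal/mol too high.

Do the bond changes come in separate episodes? As to the course of the path, the blind forecast that the path would run in one stage holds: along the path the bonds change in one stage.

What remains is the product end, where the ring bond can be inspected once again: 96% into the stretch of the path in which the bonds change, the electronic energy at B3LYP-D3(BJ)/def2-SVP in the gas phase stands at 14.0 kcal/mol above the minimum at the reactant end of the path; N8-C3 is 1.54 Å long (bond order 0.94).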